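Two bonds have to break in `CCO[C:3]1=[C:1](C(F)(F)F)[N:8](C)[C:5](=[O:9])[C:6]1=O>>CCO[C:3](/[C:1](C(F)(F)F)=[N:8]/C)=[C:6]=O.[C-:5]#[O+:9]`: N8-C5 and C5-C6. No bond is drawn forming between atoms that start apart. As drawn, from left to right, this step is a loss of carbon monoxide from a pyrrole-2,3-dione to an imidoylketene. Both breaking bonds end at C5, so C5 leaves the ring with O9 and departs as carbon monoxide. In the chain that stays behind, N8-C1 rises to a double bond, C3-C1 drops to a single bond, and C6-C3 rises to a double bond, while in the departing carbon monoxide C5-O9 rises to a triple bond. The trifluoromethyl group stays on C1, the methyl group on N8 and the ethoxy group on C3.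

How high is the saddle point on the way to these products? And what number stands for that height once the bare electronic energy gives way to the other kinds of energy? A discussion of this case has to say which number it quotes, for all of those below belong to one saddle point, and each is correct for what it names.

Throughout, energies are given in electronic energy at ωB97M-V/def2-TZVP//B3LYP-D3(BJ)/def2-SVP in the gas phase and a barrier is counted from the reactant at its lowest located minimum, unless something else is named. The saddle point stands at a barrier of 50.2 kcal/mol at ωB97M-V/def2-TZVP//B3LYP-D3(BJ)/def2-SVP in the gas phase, in electronic energy, above the reactant at its lowest located minimum. With zero-point energy included, the climb comes out as a barrier of 46.5 kcal/mol at ωB97M-V/def2-TZVP//B3LYP-D3(BJ)/def2-SVP in the gas phase, in electronic energy with zero-point energy, above the reactant at its lowest located minimum. The enthalpy counterpart is a barrier of 47.2 kcal/mol at ωB97M-V/def2-TZVP//B3LYP-D3(BJ)/def2-SVP in the gas phase, in enthalpy, above the reactant at its lowest located minimum. Harmonic free energy brings a barrier of 45.6 kcal/mol at ωB97M-V/def2-TZVP//B3LYP-D3(BJ)/def2-SVP in the gas phase, in free energy (harmonic, 1 atm), above the reactant at its lowest located minimum. Read as a shift, at B3LYP-D3(BJ)/def2-SVP in the gas phase, free energy (harmonic, 1 atm) in place of electronic energy lowers the barrier, counted from the reactant at its lowest located minimum, by 4.6 kcal/mol.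

The low modes can also be treated differently. Each vibration's entropy then lies between that of a harmonic oscillator and that of a free rotor, the softer the vibration the closer to the rotor, and every other term stays harmonic. This treatment yields a barrier of 45.8 kcal/mol at ωB97M-V/def2-TZVP//B3LYP-D3(BJ)/def2-SVP in the gas phase, in free energy (low modes after Grimme, 1 atm), above the reactant at its lowest located minimum.

The standard state is the remaining choice. The harmonic treatment then yields a barrier of 45.6 kcal/mol at ωB97M-V/def2-TZVP//B3LYP-D3(BJ)/def2-SVP in the gas phase, in free energy (harmonic, 1 M), above the reactant at its lowest located minimum. The treatment after Grimme yields a barrier of 45.8 kcal/mol at ωB97M-V/def2-TZVP//B3LYP-D3(BJ)/def2-SVP in the gas phase, in free energy (low modes after Grimme, 1 M), above the reactant at its lowest located minimum.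

Now to where the step leads. The step has a reaction energy of 37.2 kcal/mol at ωB97M-V/def2-TZVP//B3LYP-D3(BJ)/def2-SVP in the gas phase, in electronic energy, between the minima at the two ends of the path. The calculation also records a reaction energy of 46.1 kcal/mol at B3LYP-D3(BJ)/def2-SVP in the gas phase, in electronic energy, between the minima at the two ends of the path.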